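The bonds to be made in `CO[C:3]1=[CH:5]C[CH:1]=[CH:8]1.N#C/[CH:9]=[CH:6]\C#N>>CO[C:3]1=[CH:8][C@@H:1]2C[C@H:5]1[C@H:9](C#N)[C@@H:6]2C#N` are C5-C9 and C1-C6, and the double bonds to be given up are C5-C3, C8-C1 and C9-C6. The step drawn here, read from left to right, is a Diels-Alder reaction.

The diene `CO[C:3]1=[CH:5]C[CH:1]=[CH:8]1` is a cyclopentadiene: a five-membered carbon ring with one double bond between C5 and C3 and another between C8 and C1, the two linked through C3-C8. The fifth ring atom is a methylene carbon, bonded to both C5 and C1, and these two atoms are the ends of the diene. A methoxy group stands on C3, an inner carbon of the diene, attached through its oxygen. C8, the other inner carbon, bears one hydrogen, and so do C5 and C1. C5 is bonded directly to the substituted carbon, and C1 is bonded to C8. The other reactant, `N#C/[CH:9]=[CH:6]\C#N`, is an alkene whose carbons C9 and C6 each bear one hydrogen and one cyano group, and the drawing places the two cyano groups cis across the double bond.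

In this step C5 bonds to C9 and C1 bonds to C6. C3-C8 rises to a double bond, while C5-C3, C8-C1 and C9-C6 each drop to a single bond. The new ring in `CO[C:3]1=[CH:8][C@@H:1]2C[C@H:5]1[C@H:9](C#N)[C@@H:6]2C#N` is a six-membered carbocycle of C1, C8, C3, C5, C9 and C6, spanned between C1 and C5 by the methylene carbon. C3 still bears the methoxy group, and C9 and C6 now each bear a cyano group on a saturated carbon. The product is drawn with defined stereochemistry at C1, C5, C9 and C6.

Electronic energies in the gas phase, barriers from the separated molecules; both levels on geometries from B3LYP-D3(BJ)/def2-SVP. -11.6 kcal/mol: by so much this step's barrier moves from B3LYP/def2-SVP, 15.5 kcal/mol, to B3LYP-D3(BJ)/def2-SVP, 3.9 kcal/mol. Over 3,831 steps of the class, computed alike, that change has a median of -10.5 kcal/mol; its middle eight tenths run from -12.3 kcal/mol to -9.0 kcal/mol: this step lies inside that span. What to allow for on a next step of this class computed alike: 1.8 kcal/mol around the barrier at B3LYP/def2-SVP with the class's median added, as in eight of ten or more of these steps. For this step too the sum came within the allowance: 5.0 kcal/mol, 1.1 kcal/mol from its barrier at B3LYP-D3(BJ)/def2-SVP.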